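For the step `C[C:7](=[O:4])[SiH2:5]c1ccncc1>>C[C:7][O:4][SiH2:5]c1ccncc1`, which bonds change, what does each reacting atom carry, and what barrier does the calculation assign to it? The step drawn here, read from left to right, is a 1,2-shift of silicon from carbon to oxygen in an acylsilane.

Si5-O4 has to be made and Si5-C7 has to be broken, and C7-O4 drops to a single bond in the same step. One bond forms and one breaks, and both of them end at silicon: Si5 keeps its count of four neighbours, exchanging C7 for O4. The reactant `C[C:7](=[O:4])[SiH2:5]c1ccncc1` is an acylsilane whose carbonyl carbon C7 carries three groups: a methyl group, the doubly bonded oxygen O4 and Si5. O4 is terminal, bonded to C7 alone. Si5 carries, besides C7, two hydrogen atoms and a pyridine ring, attached through the ring carbon opposite the ring nitrogen. That ring has six atoms, five carbons and one nitrogen, and none of its bonds changes; the methyl group and the two hydrogens on silicon also stay as they are. The drawing shows no formal charge on either side.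

In the product `C[C:7][O:4][SiH2:5]c1ccncc1` the new link is Si5-O4, and O4 now bridges C7 and Si5. C7 bears two neighbours, the methyl group and O4, and stands as a divalent carbon in the drawing, with no hydrogen on it. Si5 bears O4, its two hydrogens and the pyridine ring.

Electronic energies in the gas phase, barriers from the reactant at its lowest located minimum; both levels on geometries from B3LYP-D3(BJ)/def2-SVP. This step's barrier reads 27.3 kcal/mol at M06-2X/def2-TZVP and 27.1 kcal/mol at ωB97M-V/def2-TZVP, a move by -0.2 kcal/mol. Eight of ten of the 77 steps of its class computed alike show a move between -0.4 kcal/mol and 0.0 kcal/mol, with a median of -0.2 kcal/mol: this step lies inside that span. Between M06-2X/def2-TZVP and ωB97M-V/def2-TZVP the class's median move is small, -0.2 kcal/mol: on a next step of this class computed alike it is the allowance that counts: 0.2 kcal/mol around the barrier at M06-2X/def2-TZVP with the median added, as in eight of ten or more of these steps. For this step too the sum came within the allowance: 27.1 kcal/mol, 0.0 kcal/mol from its barrier at ωB97M-V/def2-TZVP; taken as it is, the barrier at M06-2X/def2-TZVP misses that at ωB97M-V/def2-TZVP by 0.2 kcal/mol; this step is one of the 77 steps counted.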